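In `C/[N:7]=[C:5](C)/[C:2](C)=[C:4](/C)N>>C[N:7]1[C:4](C)(N)[C:2](C)=[C:5]1C` one bond has to be made, C4-N7, and none has to be broken outright. The other three changes are changes of order: C2-C4 drops to a single bond, C5-N7 drops to a single bond, and C5-C2 rises to a double bond. The reactant is an open chain in which N7 is joined to C5, C5 to C2 and C2 to C4, so a bond between the two ends of the chain closes a ring of four atoms. The chain as drawn has a double bond between N7 and C5, a single bond between C5 and C2, and a double bond between C2 and C4. N7 carries a methyl group, C5 and C2 carry one methyl group each, and C4 carries a methyl group and an amino group. The bonds to these groups are the same on both sides of the arrow. In the drawn product, N7 has three single bonds, to its methyl group, to C5 and to C4. C4 has four single bonds, to N7, to C2, to its methyl group and to its amino group. The one double bond of the product lies in the ring, between C2 and C5.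

Several questions stand open. Does the path pass through an intermediate, or does it lead in a single passage from one minimum to the other? Where does the transition state lie in the stretch of bond change, and how high is it? At what point of that stretch does the new bond reach its halfway mark? And where does the product end lie relative to the reactant end?

Two conventions come in here. Unless something else is named, an energy here is an electronic energy at B3LYP-D3(BJ)/def2-SVP in the gas phase, and a barrier is counted from the minimum at the reactant end of the path. By bond order is meant the Wiberg bond order in the IAO basis, by charge the IAO charge. As for intermediates, the path runs in one stage. The pair of atoms to watch along the way is C4 and N7, the two ends of the chain. In the calculation, at 1% of the stretch of the path in which the bonds change the electronic energy at B3LYP-D3(BJ)/def2-SVP in the gas phase is 38.1 kcal/mol above the minimum at the reactant end of the path, with C4-N7 at 2.47 Å (bond order 0.11).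

The next place to look is the saddle point between the two minima. The transition state comes at 38% of the stretch of the path in which the bonds change, and judged by how far the bond changes have come, the transition state is early. The climb to this saddle point comes out as a 43.5 kcal/mol barrier in electronic energy above the minimum at the reactant end of the path at B3LYP-D3(BJ)/def2-SVP in the gas phase, set beside a 43.0 kcal/mol barrier in electronic energy above the minimum at the reactant end of the path at ωB97M-V/def2-TZVP//B3LYP-D3(BJ)/def2-SVP in the gas phase.

The new bond between the two chain ends is the one to track from here on. C4-N7 is half changed at 54% of the stretch of the path in which the bonds change. Then comes the same pair of atoms once more, toward the close of the stretch. Along the path, at 97% of the stretch of the path in which the bonds change the electronic energy at B3LYP-D3(BJ)/def2-SVP in the gas phase is 28.8 kcal/mol above the minimum at the reactant end of the path, with C4-N7 at 1.63 Å (bond order 0.82). At 97% of that stretch the path is not yet at its end: the energy there lies 8.0 kcal/mol above the minimum at the product end of the path. The calculation gives a 20.8 kcal/mol reaction energy in electronic energy between the minima at the two ends of the path at B3LYP-D3(BJ)/def2-SVP in the gas phase.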